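The bonds to be made and broken stand in the drawing `CC(=O)[N:6]=[S@:2](c1ccccc1)[CH2:1][C:9](C)=[CH2:4]>>CC(=O)[N:6]([CH2:4][C:9](C)=[CH2:1])[S:2]c1ccccc1`: C4-N6 is new on the product side, and C1-S2 is gone. As drawn, from left to right, this step is a [2,3] rearrangement of an allyl sulfilimine to an N-allyl sulfenamide. On the left stands the sulfilimine, a single neutral molecule in which sulfur S2 is doubly bonded to nitrogen N6 and singly bonded to the methylene carbon C1 of the allyl unit. C1 is joined to C9, the central carbon of that unit, and C9 carries a double bond to the terminal methylene carbon C4. On the right stands the sulfenamide, also a single neutral molecule, in which N6 is bonded to sulfur S2 and to the methylene carbon C4, so the allyl unit is attached through its other end. C9-C1 rises to a double bond, and C4-C9 drops to a single bond. The link between sulfur and nitrogen, drawn double on the left, is drawn single on the right. A phenyl ring sits on S2, an acetyl group on N6 and a methyl group on C9. The left-hand drawing defines a configuration at S2; the right-hand drawing has no stereocentre. Each reaction energy is the difference between the reactant and the product, each at its lowest located minimum: what the product side has, less what the reactant side has; throughout this class one molecule becomes another; a single level serves throughout, B3LYP-D3(BJ)/def2-SVP in the gas phase, for geometries and harmonic frequencies too. This step has an electronic reaction energy of -30.2 kcal/mol; with zero-point energy it stands at -29.0 kcal/mol: a correction of +1.2 kcal/mol. The correction is a change in zero-point energy, the energy that every vibration keeps even at absolute zero: no molecule is gained or lost here, so the correction reflects stiffer or softer vibrations, not more or fewer of them. Whatever the class, over 17,607 computed steps in which one molecule becomes another, the largest with 26 non-hydrogen atoms, 0.0 kcal/mol is the median correction, and from -0.9 kcal/mol to +1.9 kcal/mol lie four in five; for any such step of a class not counted here the rule by the count of molecules lets the electronic reaction energy stand as the estimate; margin 1.9 kcal/mol. For the 70 steps counted in this class alone the correction has a median of +1.1 kcal/mol and spans +0.6 kcal/mol to +1.3 kcal/mol in four cases of five; this step's own correction lies inside that range. Knowing the class sharpens the estimate: add 1.1 kcal/mol to the electronic reaction energy of a further step to reach the one with zero-point energy, margin 0.5 kcal/mol (how far that range reaches from its median: at least four in five of the counted steps stay within that margin); it is the correction's spread that the margin measures: how accurate the reaction energy is at this level is another matter. This step by the count of molecules: -30.2 kcal/mol unchanged, against -29.0 kcal/mol from the calculation, a gap of 1.2 kcal/mol, inside the count's margin of 1.9 kcal/mol. By the class's median, -30.2 kcal/mol plus 1.1 kcal/mol, the estimate for this step is -29.1 kcal/mol: a gap of 0.1 kcal/mol to the computed -29.0 kcal/mol, inside the class's margin of 0.5 kcal/mol; here the class's rule comes nearer. The def2-SVP basis is too small for the bonds of oxidised sulfur. B3LYP-D3(BJ)/def2-SVP puts this step's electronic reaction energy too low: on the same geometries ωB97M-V/def2-TZVP gives -22.9 kcal/mol.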